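This case joins two small molecules, and the groups on their reacting atoms can be read directly from the drawing: `CC(=O)/[CH:9]=[N+:8](/C)[O-:7].C[C:4]#[C:1]c1ccccn1>>CC(=O)[C@H:9]1[N:8](C)[O:7][C:1](c2ccccn2)=[C:4]1C`. In the left-hand molecule, C9 carries an acetyl group and one hydrogen and is double-bonded to N8. N8 carries a methyl group and a formal positive charge, and O7, bonded to N8, carries a formal negative charge. In the right-hand molecule, C4 and C1 are joined by a triple bond. C4 carries a methyl group, and C1 carries a pyridine ring, attached through the ring carbon next to the ring nitrogen.

As drawn, from left to right, this step is a 1,3-dipolar cycloaddition of a nitrone to an alkyne.

Two bonds form as drawn, C9-C4 and O7-C1, and the new ring contains C9, N8, O7, C1 and C4. C9-N8 drops to a single bond, and C4-C1, a triple bond on the left of the arrow, is drawn as a double bond on the right. In the drawn product, the acetyl group remains on C9, the methyl groups remain on N8 and C4, and the pyridine ring remains on C1.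

Turning from the drawing to the calculation requires two conventions. The level is B3LYP-D3(BJ)/def2-SVP in the gas phase, the energies are given in electronic energy and a barrier is counted from the complex of the two partners, unless something else is named. Charges are IAO charges and bond orders are Wiberg bond orders in the IAO basis.

The atoms to watch are the pairs C9 and C4, and O7 and C1: at 1% of the stretch of the path in which the bonds change, the electronic energy at B3LYP-D3(BJ)/def2-SVP in the gas phase is 9.9 kcal/mol above the complex of the two partners, with C9-C4 at 2.67 Å (bond order 0.05), O7-C1 at 2.53 Å (0.05).

How high does the saddle point stand? The computed saddle point carries a barrier that comes to 19.7 kcal/mol in electronic energy above the complex of the two partners at B3LYP-D3(BJ)/def2-SVP in the gas phase, set beside a barrier that comes to 21.2 kcal/mol in electronic energy above the complex of the two partners at ωB97M-V/def2-TZVP//B3LYP-D3(BJ)/def2-SVP in the gas phase.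

Where does the transition state lie? 43% of the stretch of the path in which the bonds change lies before the transition state.

How far have the two forming bonds come there? Early or late is judged here by the bond orders: on average the two forming bonds have come 34% of their way at the transition state (early under 40%, late over 60%), which makes it early; the place on the way, in per cent of the stretch, is a second measure.

The path runs in one stage. At the transition state the reacting atoms form a ring of five atoms, and the carbonyl group on C9 is s-trans: its oxygen lies on the side of its bond to C9 away from the double bond C9-N8.

Then the bonds to read are C9-C4 and O7-C1: at 96% of the stretch of the path in which the bonds change, the electronic energy at B3LYP-D3(BJ)/def2-SVP in the gas phase is 16.4 kcal/mol below the complex of the two partners, with C9-C4 at 1.56 Å (bond order 0.93), O7-C1 at 1.49 Å (0.93).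

The point at 96% of that stretch is not the path's end: its energy stands 15.8 kcal/mol above the minimum at the product end of the path. The calculation gives a reaction energy that comes to -32.2 kcal/mol in electronic energy between the minima at the two ends of the path at B3LYP-D3(BJ)/def2-SVP in the gas phase.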